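The forecaster thought of charge on seeing these structures: `COc1c(N2CC[C@@H]([N:2](C)CCC[CH2:4][Br:9])C(C)(C)C2)c(F)cc2c(=O)c(C(=O)O)cn(C3CC3)c12>>COc1c(N2CC[C@@H]([N+:2]3(C)CCC[CH2:4]3)C(C)(C)C2)c(F)cc2c(=O)c(C(=O)O)cn(C3CC3)c12.[Br-:9]`. What happens here is a displacement of bromide by an amine of the same chain, which closes a ring. In the reactant, N2 carries a methyl group, a ring carbon and a chain of four methylene carbons, and C4 at the far end of that chain bears Br9. N2-C4 forms and C4-Br9 breaks. The product carries a five-membered ring around a positively charged nitrogen, and bromide leaves as an anion.

The forecaster reasoned that two neutral groups would become a cation and an anion in a single step. With nothing around to shelter those charges, the separation should be costly. The forecaster expected a late transition state for that reason. The forecaster argued that N2 would need to be substantially bonded to C4 before the bromide could leave. It reasoned that the departing bromide would cling to the growing ammonium centre by electrostatic attraction. N2-C4 should be short at the transition state, and C4-Br9 should be stretched beyond its normal length.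

The forecaster judged the amine a good nucleophile, since its alkyl groups should raise its donor ability. Bromide should be a good leaving group, and C4 should be an open primary carbon. The large ring framework should help spread the positive charge. The forecaster argued that the short tether would keep nitrogen, carbon and bromine out of a straight line. The forecaster concluded that the barrier would come from the cost of separating charge set against the ring closure and the good nucleophile.

OrbMol v2 (a neural network potential) provided the geometries and energies. Throughout, the zero is the path's first minimum, with gas-phase free energy (298 K and 1 atm, Grimme's treatment of low modes), except where stated. The computation finds a barrier that comes to 27.3 kcal/mol. The blind guess of 23.0 kcal/mol for the barrier proved 4.3 kcal/mol too low. Next comes a 5.6 kcal/mol reaction energy between the two end minima, the products lying together as an ion pair. The barrier comes from a single initial conformer.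

Now the two changing bonds. The bond orders are of Wiberg's kind, from GFN2-xTB. The bonds being made and broken show an N2-C4 bond order of 0.35 in the transition state and a C4-Br9 bond order of 0.52. Computed distances come next, with an N2-C4 distance of 1.52 Å at the end of the path and then N2-C4 measuring 2.04 Å in the transition structure. The forecast of 2.08 Å for N2-C4 turned out 0.04 Å too long. The carbon-bromine bond shows C4-Br9 measuring 1.95 Å in the path's first minimum, against C4-Br9 measuring 2.54 Å at the saddle. The forecast of 2.52 Å for C4-Br9 came out 0.02 Å too short. The potential approximates ωB97M-V/def2-TZVPD. The reaction energy is uphill only because nothing solvates the ions in the gas phase: in a polar solvent such a ring closure runs downhill, to the ammonium salt.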